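`c12c(oc(NC3N[C:1](=[C:7]([C@H](c4ccccc4Cl)N=3)[C:6](=[O:5])[NH:4][c:2]3nccc(C(O)=O)[cH:3]3)C)n1)ccc(F)c2`

Start with the rings. At the centre sits a dihydropyrimidine ring, with a methyl group on C1 and a carbonyl arm on C7. A chlorophenyl ring, its chlorine beside the point of attachment, hangs from the saturated ring carbon next to C7. Across the ring, the carbon between the ring nitrogens holds a nitrogen bridge to a fluorobenzoxazole, a benzene ring fused to an oxazole. The carbonyl carbon C6 ties through N4 to a pyridine at C2, and that pyridine carries a carboxylic acid on the ring carbon next to C3.

`c12c(oc(NC3N[C:1](=[C:7]([C@H](c4ccccc4Cl)N=3)[C:6](=[O:5])[NH:4][c:2]3nccc(C(O)=O)[cH:3]3)C)n1)ccc(F)c2`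

The moving part is the bond C6-N4, between the carbonyl carbon and the nitrogen that bears H4. The step is a turn about the bond from carbon to nitrogen of an N-aryl amide. Watch O5 as this bond turns. The side of O5 is held by C2 in the form it leaves and by H4 in the form it reaches. Both geometries and energies were taken from a neural network potential, OrbMol v2.

A blind forecast came first; it had the structures, the kind of step and a remark on the starting form, and no number. The forecaster took C6-N4 for a secondary amide bond and read the start as the usual arrangement, with H4 pointing away from O5, the pyridine lying nearly flat, the hydrogen on C3 weakly touching O5, and the pyridine nitrogen turned away from O5 to keep the dipoles comfortable. It judged the barrier to lie below that of an ordinary alkyl amide, as the electron-poor pyridine, drained further by its acid, competed for the lone pair on N4, the ring nitrogen fed the carbonyl through the C1-C7 double bond, and a twisted N4 could give its lone pair fully to the pyridine at the saddle. Against this it set the gas-phase pull toward the flat start and the crowding from C7 and the chlorophenyl ring. At the end, it reasoned, H4 sat beside O5 and the pyridine was pushed toward C7 and had to twist, losing conjugation, its weak contact with O5 and a comfortable dipole alignment, which placed the end clearly higher than the start. At the saddle it saw the partial double bond lost and C6-N4 stretched.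

The measure is gas-phase electronic energy, from the starting form, unless noted. The calculation found a climb of 5.1 kcal/mol in electronic energy to the saddle point and a free energy barrier of 5.6 kcal/mol at 298 K and one atmosphere (low modes after Grimme). The barrier comes from a single starting conformer. On the barrier in electronic energy the forecaster named 14.5 kcal/mol, which is 9.4 kcal/mol too high. The profile also carries a return barrier of 6.7 kcal/mol in electronic energy. The second minimum sits 1.6 kcal/mol below the first in electronic energy. In free energy at 298 K, end minus start is -0.4 kcal/mol. The forecast of 6.0 kcal/mol for the end minus the start in electronic energy turned out 7.6 kcal/mol too high. OrbMol v2 imitates ωB97M-V in def2-TZVPD.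

Now the shape along the way. C6-N4 is 1.39 Å in the form it leaves, 1.45 Å in the transition state and 1.39 Å in the form it reaches. On the axis at the transition state the forecaster said 1.43 Å, which is 0.02 Å too short. At the transition state the torsion O5-C6-N4-H4 comes to 90°; it is about 165° in the form it leaves and about 0° in the form it reaches. In the form it leaves the torsion O5-C6-N4-C2 is about -15°, at the transition state -72°, in the form it reaches about -145°. The angle sum at N4 moves from 360° through about 355° in the transition state to 351°. At the saddle point C6-C7 is 1.46 Å; it is 1.49 Å in the form it leaves and 1.48 Å in the form it reaches. A turn about C7-C6 comes with the motion, and in the form it leaves the twist about C7-C6 (zero when flat) is about 20°, at the transition state about 5°, in the form it reaches about 20°. A turn about N4-C2 comes with the motion, and the tilt about N4-C2, counted from flat, moves from about 20° through about 10° at the saddle to about 40°. Only one of the two ways over the top was calculated.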